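What can be trusted before any computing? Only the drawing: `O=C[C:9]#[N+:5][S-:3].COC(=O)[C:7]#[C:1]c1ccccc1>>COC(=O)[c:7]1[c:9](C=O)[n:5][s:3][c:1]1-c1ccccc1`. C9 carries the aldehyde group and is tied to N5, which is tied to S3. C7 carries the ester group and C1 the phenyl ring, and these two carbons share the triple bond. The step drawn here, read from left to right, is a 1,3-dipolar cycloaddition of a nitrile sulfide to an alkyne. Partner A is `O=C[C:9]#[N+:5][S-:3]`, which bears S3, N5 and C9, and partner B is `COC(=O)[C:7]#[C:1]c1ccccc1`, which bears C1 and C7. Two bonds form: C9-C7 and S3-C1. The product as drawn holds a five-membered ring.

What could be foreseen from this alone? The forecaster reasoned that a weak sulfur-nitrogen linkage would make partner A reactive. It reasoned that the aldehyde group on C9 would draw electron density out of partner A, and that the ester group on C7 would leave partner B poor in electrons. It judged that joining C9 to C7 and S3 to C1 would suit the polarities of the two partners. It inferred a figure for the barrier from these points. The forecaster reasoned that a large sulfur atom would make a long bond even when complete, and it expected S3-C1 to sit far out at the transition state. It expected the contact between the two smaller carbons to be better developed, with a stronger orbital match. The forecaster concluded that C9-C7 would be further along in its fraction of final bond order.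

So what distances does the saddle point have? The optimised structure shows C9-C7 at 2.27 Å and S3-C1 at 3.02 Å at the transition state. On the carbon-carbon contact, the forecast of 2.20 Å for C9-C7 was 0.07 Å too short, which counts as a hit. The forecast of 2.55 Å for S3-C1 was 0.47 Å too short. What should these lengths be held against? The finished ring has C9-C7 at 1.44 Å at the product end of the path and S3-C1 at 1.75 Å.

Now a scale for the bonds: charges are IAO charges and bond orders are Wiberg bond orders in the IAO basis, at B3LYP-D3(BJ)/def2-SVP. How far has each new bond come? C9-C7 stands at 19% of its change in bond order at the transition state, and S3-C1 stands at 12% of its change in bond order. The blind forecast that C9-C7 would be further along than S3-C1 at the transition state has the numbers leaning in its favour: they put C9-C7 ahead, though not by enough on every measure for a firm call. Which bond moves first along the path? Along the path C9-C7 changes before S3-C1. And what of the links between C9 and N5 and between C7 and C1? The same structure carries C9-N5 with a bond order of 2.11 at the transition state and C7-C1 with a bond order of 2.48. Where does the saddle point lie, and is there any stop on the way? The transition state is early, and the path runs in one stage.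

Now the energies. Energies are given in electronic energy at ωB97M-V/def2-TZVP//B3LYP-D3(BJ)/def2-SVP in the gas phase, unless something else is named, and a barrier is counted from the complex of the two partners. What does it cost to bend each partner into shape? The electronic distortion energy of partner A at B3LYP-D3(BJ)/def2-SVP in the gas phase, 9.6 kcal/mol, is larger than that of partner B, 7.6 kcal/mol. Set against this cost stands an electronic interaction energy of -15.3 kcal/mol between the two distorted partners at the transition state at B3LYP-D3(BJ)/def2-SVP in the gas phase.

How high is the climb? The calculation yields a barrier of 14.7 kcal/mol in electronic energy above the complex of the two partners at ωB97M-V/def2-TZVP//B3LYP-D3(BJ)/def2-SVP in the gas phase. The blind forecast of 13.0 kcal/mol for the barrier in electronic energy above the complex of the two partners at ωB97M-V/def2-TZVP//B3LYP-D3(BJ)/def2-SVP in the gas phase was 1.7 kcal/mol too low, which counts as a hit. And where does the step end? The path arrives at a reaction energy in electronic energy between the minima at the two ends of the path at ωB97M-V/def2-TZVP//B3LYP-D3(BJ)/def2-SVP in the gas phase that comes to -86.7 kcal/mol.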